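Let us start with what is drawn on the board. The diene `Cl[C:5]1=[CH:8][CH:7]=[CH:6]C1` is a five-membered carbocycle in which C5, C8, C7 and C6 carry the two double bonds, and a methylene group joins C5 and C6. C5 bears the chlorine. The other molecule, `C[CH:3]=[O:2]`, is an aldehyde with a methyl group on C3 next to O2. In the product `C[C@@H:3]1[O:2][C@@:5]2(Cl)[CH:8]=[CH:7][C@@H:6]1C2` there are two new bonds: C6-C3 forms and C5-O2 forms. C7-C8 rises to a double bond, while C5-C8, C6-C7 and C3-O2 drop to single bonds. The reacting atoms make a ring of six at the saddle point, and the arrangement is exo.

What would one say with the structures alone? The forecaster reasoned that a carbonyl group is a weaker partner than an activated alkene, because its pi bond is strong and the new carbon-oxygen bond should not repay it in full. It expected the ring-locked diene to help somewhat. For the reaction energy, the forecaster argued that three pi bonds are traded for two sigma bonds and one pi bond, and that the bridged skeleton should take some of this back. It thought that chlorine and oxygen on one bridgehead carbon would return some stabilisation.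

Now we need a convention: energies are given in electronic energy at ωB97M-V/def2-TZVP//B3LYP-D3(BJ)/def2-SVP in the gas phase, unless something else is named, and a barrier is counted from the separated molecules. For the climb to the saddle point we get a barrier in electronic energy above the separated molecules at ωB97M-V/def2-TZVP//B3LYP-D3(BJ)/def2-SVP in the gas phase that comes to 22.2 kcal/mol. The blind forecast of 24.0 kcal/mol for the barrier in electronic energy above the separated molecules at ωB97M-V/def2-TZVP//B3LYP-D3(BJ)/def2-SVP in the gas phase was 1.8 kcal/mol too high, which counts as a hit. On the product side, the blind forecast of -17.0 kcal/mol for the reaction energy in electronic energy between the separate, relaxed molecules of the two sides at ωB97M-V/def2-TZVP//B3LYP-D3(BJ)/def2-SVP in the gas phase was 4.9 kcal/mol too low.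

Next we change the kind of energy. Zero-point energy is the vibrational energy that a molecule keeps even in its lowest vibrational state. With it included, going from electronic energy to electronic energy with zero-point energy at B3LYP-D3(BJ)/def2-SVP in the gas phase raises the barrier, counted from the separated molecules, by 2.5 kcal/mol. For the enthalpy, going from electronic energy to enthalpy at B3LYP-D3(BJ)/def2-SVP in the gas phase raises the barrier, counted from the separated molecules, by 1.3 kcal/mol. The harmonic free energy comes next: going from electronic energy to free energy (harmonic, 1 atm) at B3LYP-D3(BJ)/def2-SVP in the gas phase raises the barrier, counted from the separated molecules, by 15.6 kcal/mol. With the low modes treated and the standard state changed, we arrive at a barrier in free energy (low modes after Grimme, 1 M) above the separated molecules at ωB97M-V/def2-TZVP//B3LYP-D3(BJ)/def2-SVP in the gas phase that comes to 36.0 kcal/mol.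

Last, the same geometries at other levels: with the saddle point and the minima on both sides kept as optimised at B3LYP-D3(BJ)/def2-SVP, the barrier in electronic energy above the separated molecules in the gas phase comes to 18.9 kcal/mol at B3LYP-D3(BJ)/def2-SVP, 19.8 kcal/mol at M06-2X/6-31G(d), 18.3 kcal/mol at PBE0-D3(BJ)/def2-TZVP, 21.9 kcal/mol at ωB97X-D/def2-SVP and 22.2 kcal/mol at ωB97M-V/def2-TZVP.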